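Bonds to make and break in `CC(C)(C)[S@@:1](=[O:8])[S:2][CH2:6]c1cccnc1>>CC(C)(C)[S:1][OH:8].c1cncc([CH:6]=[S:2])c1`: H6-O8 has to form, H6-C6 and S2-S1 have to break. As drawn, from left to right, this step is a syn elimination of a thiosulfinate over five centres, giving a thiocarbonyl compound and a sulfenic acid.

Note to self, starting from the drawing. The reactant `CC(C)(C)[S@@:1](=[O:8])[S:2][CH2:6]c1cccnc1` holds two sulfur atoms joined to each other. S1 carries a tert-butyl group, the doubly bonded O8 and S2, and it is drawn as a stereocentre. O8 has S1 as its sole neighbour. S2 is the divalent sulfur, with one bond to S1 and one to C6. C6 is a methylene carbon bearing H6, a second hydrogen and a pyridine ring, attached at the ring carbon meta to the ring nitrogen. Read along the drawn chain, O8, S1, S2, C6 and H6 are five atoms in a row, with O8 and H6 at its two ends. At the saddle point these five reacting atoms form a ring.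

The products are two separate molecules. In the sulfenic acid `CC(C)(C)[S:1][OH:8]`, S1-O8 drops to a single bond and O8 now bears the former H6, while S1 bears the tert-butyl group and O8. In the thiocarbonyl compound `[S:2]=[CH:6]c1cccnc1`, C6-S2 rises to a double bond, and C6 now bears one hydrogen and the pyridine ring.

Both barriers start from the reactant at its lowest located minimum; B3LYP-D3(BJ)/def2-SVP is the level of geometries, harmonic frequencies and energies alike; the gas is ideal, 1 atm, 298.15 K; in this class one molecule passes through the saddle point. A free energy of activation holds more than the electronic barrier: the changes in zero-point energy and thermal enthalpy, and the entropy change times minus the temperature. On this step a correction of -3.1 kcal/mol links the electronic barrier, 14.8 kcal/mol, to the barrier in free energy, 11.7 kcal/mol. Over 96 counted steps of the class: a median correction of -3.2 kcal/mol, -4.1 kcal/mol to -2.8 kcal/mol for four in five; this step's correction lies inside that range. The rule to carry over: electronic barrier less 3.2 kcal/mol gives the barrier in free energy, within 0.9 kcal/mol for at least four in five counted steps. The rule's answer for this step is 11.6 kcal/mol, the calculated barrier 11.7 kcal/mol; they part by 0.1 kcal/mol: inside the margin. A basis as small as def2-SVP describes oxidised sulfur poorly. With the geometries unchanged, a better level, ωB97M-V/def2-TZVP, gives this step an electronic barrier of 24.6 kcal/mol.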